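The groups at the reacting atoms can be read directly from the reaction as drawn, `O=[N+]([O-])c1cccc([C:3]#[C:5][CH2:4][O:7][CH:6]=[CH2:9])c1>>O=[N+]([O-])c1cccc([C:3]([CH2:9][CH:6]=[O:7])=[C:5]=[CH2:4])c1`. In the reactant, `[CH2:9]=[CH:6][O:7][CH2:4][C:5]#[C:3]c1cccc([N+](=O)[O-])c1`, C3 is an alkyne carbon bearing a benzene ring, and that ring carries a nitro group meta to the carbon attached to C3. The nitro group is bonded to the ring and to none of the reacting atoms. The other alkyne carbon, C5, bears the methylene carbon C4. C4 is bonded to the ether oxygen O7, and O7 is bonded in turn to a vinyl group: C6 carries one hydrogen and is double-bonded to C9, a terminal methylene carbon. The aryl group on C3 is thus the one substituent other than hydrogen on the unbranched chain that runs from C3 through C5, C4, O7 and C6 to C9. The product, `[CH2:4]=[C:5]=[C:3]([CH2:9][CH:6]=[O:7])c1cccc([N+](=O)[O-])c1`, has a different connectivity: C3 still bears the aryl group, is now also bonded to the methylene carbon C9, and is double-bonded to C5. C5 is the central carbon of an allene whose terminal methylene carbon is C4. C9 links C3 to C6, which is now an aldehyde carbon with O7 as its oxygen.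

As drawn, from left to right, this step is a propargyl Claisen-type [3,3]-sigmatropic rearrangement to an allene.

Read from the two structures, the step makes one new bond and breaks one old one. C9-C3 forms, joining the terminal carbon of the vinyl group to the alkyne carbon that bears the aryl group. O7-C4 breaks, parting the ether oxygen from the methylene carbon next to the alkyne. Four bonds change their order in the same step. C6-O7 rises to a double bond, which gives the aldehyde group. C9-C6 drops to a single bond. C4-C5 rises to a double bond, and C5-C3 goes from a triple to a double bond, which turns the alkyne into the allene. At the saddle point, the reacting atoms C3, C5, C4, O7, C6 and C9 form a ring of six atoms. How far have C9-C3 and O7-C4 come at that saddle point?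

At B3LYP-D3(BJ)/def2-SVP in the gas phase: electronic energies, counted from the minimum at the reactant end of the path; a bond's progress is the share made of its change in Wiberg bond order between the path's two ends. 28.3 kcal/mol up to the saddle point, -21.5 kcal/mol from end to end of the path. The saddle point has C9-C3 at 2.23 Å (bond order 0.32) and O7-C4 at 1.84 Å (bond order 0.49). On the mean the two forming and breaking bonds have come 41% of their way at the saddle point; the 120 steps of its class computed alike show a median of 38%, eight of ten between 32% and 41%: this step lies at the upper edge of that span, within a point of its end. Up to a reaction energy of -24.9 kcal/mol, their median, these steps make up the more downhill half, with saddle points at a median of 37%; the other half at 40%: in this class the bonds have come less far at the saddle points of the more downhill steps; this step is of the less downhill half. Three classes, computed alike and ordered by their median reaction energies, each with that median and, behind it, the median of how far the bonds have come at its saddle points: 149 steps of the kind a 1,3-dipolar cycloaddition of a nitrile imine to an alkyne: -107.9 kcal/mol, 15%; this step's own class, 120 steps: -24.9 kcal/mol, 38%; 509 steps of the kind a Cope rearrangement: -2.0 kcal/mol, 49%. Eight of ten or more of the steps of this step's class keep within 6 points of its median; allow for as much on a next step of the class; less far the more downhill that next step is.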